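`Fc1cc(F)cc([C:9]2=[C:7](C(F)(F)F)[CH2:5][N:3]=[N:4][CH2:2]2)c1>>Fc1cc(F)cc([C:9]([C:7](C(F)(F)F)=[CH2:5])=[CH2:2])c1.[N:3]#[N:4]`

`CC(C)[C:9]1=[C:7](C(F)(F)F)[CH2:5][N:3]=[N:4][CH2:2]1>>CC(C)[C:9]([C:7](C(F)(F)F)=[CH2:5])=[CH2:2].[N:3]#[N:4]`

The pair shown is made of two reactions of a single class: from left to right as drawn, a retro-Diels-Alder loss of dinitrogen from a 3,6-dihydropyridazine to a diene each time.

The single change between the two structures is the group on C9: the 3,5-difluorophenyl member carries a 3,5-difluorophenyl ring there, and the isopropyl member carries an isopropyl group. In each member the left-hand side is one molecule, a six-membered ring that runs C9, C7, C5, N3, N4, C2 and back to C9. The right-hand side of each member is two molecules: an open-chain diene with the carbon chain C2, C9, C7, C5, and dinitrogen, made up of N3 and N4. Two bonds break in both reactions, C5-N3 and C2-N4, and the ring is gone on the right-hand side. C5-C7 rises to a double bond, and C9-C2 rises to a double bond. C2 and C5 are the two methylene ends of the diene. N4-N3 rises to a triple bond. C7-C9 drops to a single bond. The changed group is bonded directly to C9 on both sides: a ring atom on the left-hand side, an inner carbon of the diene on the right-hand side. It therefore sits on an atom whose bonds change. C9 holds neither of the two breaking bonds; its neighbour C2 holds C2-N4.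

Either member's reaction energy is a difference between the separate, relaxed molecules of the two sides: right-hand side less left-hand side; reaction energies are ranked with their signs, the more negative being the lower, and not ranked at 1.0 kcal/mol or less apart; the structures of reactants and products were optimised once, at B3LYP-D3(BJ)/def2-SVP, and both levels use them; what is compared throughout is the electronic reaction energy in the gas phase. At M06-2X/def2-TZVP the 3,5-difluorophenyl member shows a reaction energy of -37.6 kcal/mol, the isopropyl member one of -35.4 kcal/mol: a difference of 2.2 kcal/mol, and the 3,5-difluorophenyl member lies lower. The 3,5-difluorophenyl member's reaction energy at ωB97M-V/def2-TZVP amounts to -36.3 kcal/mol, the isopropyl member's to -34.4 kcal/mol: the 3,5-difluorophenyl member is lower in reaction energy by 1.9 kcal/mol. The isopropyl member's reaction energy less the 3,5-difluorophenyl member's equals the energy of an exchange on paper, in which the isopropyl member's reaction runs forwards and the 3,5-difluorophenyl member's backwards. Between M06-2X/def2-TZVP and ωB97M-V/def2-TZVP the shifts in reaction energy are +1.3 kcal/mol for the 3,5-difluorophenyl member, +1.0 kcal/mol for the isopropyl member; that takes the difference from +2.2 kcal/mol to +1.9 kcal/mol: a change of 0.3 kcal/mol. In this class, where 315 pairs of 253 reactions are counted, signs aside, the median is 1.2 kcal/mol for a reaction energy's shift and 0.3 kcal/mol for a difference's change, and 0.6 kcal/mol bounds the change in eight pairs out of ten; for the 227 pairs that can be ranked at M06-2X/def2-TZVP, the ranking at ωB97M-V/def2-TZVP is the same in 211, reversed in none and too close to call in 16; this pair is part of that count. In the case of one more pair from this class, take the difference at ωB97M-V/def2-TZVP to be its value at M06-2X/def2-TZVP: within 0.6 kcal/mol of that value eight times out of ten; the lower member stays the lower in 211 of 227 pairs that can be ranked; one reaction energy alone shifts by 1.2 kcal/mol in the median, at least double the 0.3 kcal/mol of a difference; agreement between the two settings is counted; the accuracy of either level is a separate matter. This pair's own difference changes by 0.3 kcal/mol between the two settings, within the rule's 0.6 kcal/mol; the ranking is the same both times: the 3,5-difluorophenyl member lies lower at M06-2X/def2-TZVP and at ωB97M-V/def2-TZVP.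

How often such an estimate holds was counted on some computed cases of the class; for further cases it may hold less often.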